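Look at this drawing and read off which groups sit on or next to the reacting atoms: `Fc1cccc([C:3]([CH:2]=[C:10]=[O:4])=[O:8])c1.C[C:6]#[C:7]C>>C[c:6]1[o:8][c:3](-c2cccc(F)c2)[cH:2][c:10](=[O:4])[c:7]1C`. As drawn, from left to right, this step is a [4+2] cycloaddition of an alpha-oxoketene with an alkyne to a 4H-pyran-4-one.

Take the alpha-oxoketene on the left. Its ketene unit runs from O4 through C10 to C2: C10 carries a double bond to O4 and a double bond to C2, and C2 carries one hydrogen. A single bond joins C2 to C3, the ketone carbon. C3 bears the carbonyl oxygen O8 and a phenyl ring with a fluorine in the meta position. That ring and its fluorine carry no changing bond.

What about the partner? It is a symmetric alkyne: C6 and C7 are joined by a triple bond, and each of them carries one methyl group and nothing else.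

Which new connections does the drawing demand? Trace the four-atom stretch O8, C3, C2, C10 in the alpha-oxoketene, and you find O8 and C10 at its two ends. Two bonds form, and nothing breaks. O8-C6 forms between the ketone oxygen and one alkyne carbon, and C10-C7 forms between the ketene carbon and the other. Along the stretch, O8-C3 drops to a single bond, C3-C2 rises to a double bond, and C2-C10 drops to a single bond. C6-C7 drops to a double bond.

What do you have on the right? A new six-membered ring that holds O8 as its ring oxygen. C3 now bears the fluorophenyl ring, C2 its hydrogen, C10 the ketone oxygen O4, and C6 and C7 their methyl groups.

In this class two molecules meet at the saddle point; level, geometries and harmonic frequencies: B3LYP-D3(BJ)/def2-SVP, gas phase; both barriers count from the separated molecules. Added here is the change in zero-point energy, the energy that a molecule's vibrations keep even at absolute zero. In electronic energy 13.1 kcal/mol, with zero-point energy 14.4 kcal/mol: this reaction's correction comes to +1.3 kcal/mol. 239 reactions of the class are counted: their median correction is +1.0 kcal/mol, and four of five run from +0.7 kcal/mol to +1.3 kcal/mol. Adding 1.0 kcal/mol to the electronic barrier of each of these reactions gave the one with zero-point energy to within 0.3 kcal/mol in at least four cases in five: the margin to keep. This reaction's own sum, 14.1 kcal/mol, misses the computed 14.4 kcal/mol by 0.3 kcal/mol: inside the margin. On the same geometries the more reliable ωB97M-V/def2-TZVP gives this step an electronic barrier of 20.7 kcal/mol.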